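A: The forecaster could see the drawn structures, the bonds that change, the level, the medium and what was asked. It could see no number of the calculation. The step as drawn is `FC(F)[S@@:9](=[O:2])[S:1][CH2:7]c1ccccc1>>FC(F)[S:9][OH:2].c1ccc([CH:7]=[S:1])cc1`

B: What kind of step is that?

A: The step drawn here, read from left to right, is a syn elimination of a thiosulfinate over five centres, giving a thiocarbonyl compound and a sulfenic acid.

B: Then read the drawing for me, atom by atom.

A: In `[O:2]=[S@@:9]([S:1][CH2:7]c1ccccc1)C(F)F`, O2 is double-bonded to S9, and S9 also carries the difluoromethyl group. S9 is bonded to S1, S1 to C7, and C7 carries H7 and the phenyl ring. H7-O2 forms, while H7-C7 and S1-S9 break. C7-S1 rises to a double bond and S9-O2 drops to a single bond. That leaves the sulfenic acid `[OH:2][S:9]C(F)F` and the thiocarbonyl compound `[S:1]=[CH:7]c1ccccc1`. The reacting atoms O2, S9, S1, C7 and H7 form a ring of five atoms at the transition state.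

B: How did the forecaster get from there to a barrier?

A: The forecaster reasoned that O2 would act as an internal base toward H7. It expected the sulfur-sulfur bond to cost little because that bond should be long and weak. It thought the benzylic position would help because the new double bond would be conjugated with the phenyl ring. The difluoromethyl group should weaken the sulfur-sulfur bond further, but it should also reduce the basicity of O2. The forecaster concluded on a barrier from the balance of these effects.

B: And the geometry of the transition state?

A: The forecaster pictured H7 in transit between C7 and O2, and it derived its H7-O2 distance from that picture. It expected S1-S9 to be stretched appreciably but to stay unsevered. It also expected bond weakening to be offset by conjugation and entropy gain, so the reaction should be roughly thermoneutral and the transition state should sit centrally on the path.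

B: Now the calculation. How high is the climb?

A: The setting, unless another is named: free energy (harmonic, 1 M), ωB97M-V/def2-TZVP//B3LYP-D3(BJ)/def2-SVP, the gas phase, with a barrier measured from the reactant at its lowest located minimum. The calculation gives a barrier of 24.1 kcal/mol at ωB97M-V/def2-TZVP//B3LYP-D3(BJ)/def2-SVP in the gas phase, in free energy (harmonic, 1 M), above the reactant at its lowest located minimum. The blind forecast of 27.0 kcal/mol for the barrier in free energy (harmonic, 1 M) above the reactant at its lowest located minimum at ωB97M-V/def2-TZVP//B3LYP-D3(BJ)/def2-SVP in the gas phase was 2.9 kcal/mol too high.

B: And the two sides of the reaction?

A: The step comes with a 3.0 kcal/mol reaction energy at ωB97M-V/def2-TZVP//B3LYP-D3(BJ)/def2-SVP in the gas phase, in free energy (harmonic, 1 M), between the separate, relaxed molecules of the two sides.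

B: Where does H7 stand on its way across?

A: On the carbon side the path has H7-C7 measuring 1.10 Å at the reactant end of the path, and then H7-C7 measuring 1.33 Å at the transition state. On the oxygen side it ends with H7-O2 measuring 0.97 Å at the product end of the path, and the optimised saddle point has H7-O2 measuring 1.27 Å at the transition state. The forecast of 1.30 Å for H7-O2 was 0.03 Å too long, which counts as a hit.

B: What of the sulfur-sulfur bond?

A: The computed path runs from S1-S9 measuring 2.21 Å at the reactant end of the path to S1-S9 measuring 2.56 Å at the transition state. The forecast of 2.55 Å for S1-S9 was 0.01 Å too short, which counts as a hit.

B: And the dihedral through the ring?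

A: The optimised structure has an angle H7-C7-S1-S9 of 6° at the transition state. For the bonding, the charges are IAO charges and the bond orders are of Wiberg's kind, in the IAO basis, at B3LYP-D3(BJ)/def2-SVP.

B: Which values do the bonds take at the saddle point?

A: The three drawn as forming or breaking show a bond order of 0.41 for H7-O2 at the transition state, a bond order of 0.47 for H7-C7 and a bond order of 0.42 for S1-S9. Beside them stand a bond order of 1.31 for C7-S1 and a bond order of 1.12 for S9-O2.

B: Where does the charge go?

A: S9 carries a charge of 0.92 e on S9 at the reactant end of the path, and then a charge of 0.68 e on S9 at the transition state. O2 carries a charge of -0.79 e on O2 at the reactant end of the path, and then a charge of -0.64 e on O2 at the transition state. H7 carries a charge of 0.16 e on H7 at the reactant end of the path, and then a charge of 0.24 e on H7 at the transition state.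

B: How far along the path do the bonds stand?

A: H7-O2 has covered 47% of the way to its product bond order, and H7-C7 has covered 49% of the way to its product bond order. S1-S9 has covered 45% of the way to its product bond order. On average the three forming and breaking bonds stand at 47% of their change in bond order, with a synchronicity of 0.98 at the transition state. The blind forecast that the transition state would be central holds: this is a central transition state.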